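A: Take the structures first: `C[CH:9](C)[NH:7][CH2:3][CH:4](N)O>>C[C-:9](C)[NH+:7]=[CH2:3].N[CH2:4]O`. The forecaster pictured a retro-ene-type fragmentation in which H9 would pass from C9 to C4 while C4-C3 would be cut.

B: What is attached to what?

A: C9 is the isopropyl methine carbon: it bears H9, two methyl groups and N7. N7 is joined to C3, and C3 to C4, which carries an amino group and a hydroxyl group. In the product drawn, C9 bears a negative charge and N7 a positive one. The other fragment keeps its amino and hydroxyl groups on C4, which now holds the former H9.

B: What would stand in the way?

A: The forecaster reasoned that H9 would have to move between two carbons separated by only two atoms. It expected poor angles at the hydrogen and compromised overlap with the developing pi system along C9, N7 and C3.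

B: And the fragments themselves?

A: The forecaster judged that the charges on the first fragment would be only partly delocalised. It reasoned that the two methyl groups on C9 would destabilise the negative charge there. It reasoned that nothing in the reactant would be preorganised or activated for this cleavage. The forecaster argued that C3 would have no strong electron-withdrawing group to pull electrons and that no leaving group would help.

B: Where did that lead?

A: The forecaster concluded that the step would be strongly endothermic. It expected the transition state to resemble the products, with C4-C3 largely broken and H9 closer to C4 than to C9. The forecaster expected a late transition state. It guessed a figure for the barrier and a distance for each of C4-H9 and C9-H9.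

B: Now the calculation. Where does H9 stand relative to C4?

A: Two distances frame it: a C4-H9 distance of 1.10 Å at the product end of the path and a C4-H9 distance of 1.48 Å at the transition state. The forecast of 1.30 Å for C4-H9 came out 0.18 Å too short.

B: And relative to C9?

A: The calculation has a C9-H9 distance of 1.11 Å at the reactant end of the path and a C9-H9 distance of 1.32 Å at the transition state. The forecast of 1.50 Å for C9-H9 came out 0.18 Å too long. Side by side, C9-H9 at the transition state, 1.32 Å, is shorter than C4-H9, 1.48 Å.

B: And C4-C3?

A: That bond has a C4-C3 distance of 1.53 Å at the reactant end of the path and a C4-C3 distance of 2.57 Å at the transition state.

B: What do the bond orders add?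

A: The bond orders are of Wiberg's kind, in the IAO basis and the charges are IAO charges, at B3LYP-D3(BJ)/def2-SVP. The three bonds on the move carry a C4-H9 bond order of 0.41 at the transition state, a C9-H9 bond order of 0.52 and a C4-C3 bond order of 0.31. Beside them stands a C9-N7 bond order of 1.11. The bond order of C4-C3 at the transition state, 0.31, is smaller than that of C9-H9, 0.52.

B: And the charges on the two carbons of C4-C3?

A: Computed charges give C4 with a charge of 0.18 e at the reactant end of the path and C4 with a charge of 0.01 e at the transition state. Its neighbour has C3 with a charge of -0.13 e at the reactant end of the path and C3 with a charge of -0.25 e at the transition state.

B: How far has each bond come?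

A: C4-H9 stands at 44% of its change in bond order, and C9-H9 stands at 44% of its change in bond order. C4-C3 stands at 68% of its change in bond order, and at the transition state, C9-H9 is less advanced than C4-C3. The three forming and breaking bonds have made 52% of their change in bond order on average at the transition state. The blind forecast that the transition state would be late does not hold: this is a central transition state.

B: How many stages does the path have?

A: The path has a single stage.

B: Then the energy. What does the whole step cost?

A: Energies are given in electronic energy at ωB97M-V/def2-TZVP//B3LYP-D3(BJ)/def2-SVP in the gas phase, unless something else is named, and a barrier is counted from the minimum at the reactant end of the path. Across the step the calculation finds a reaction energy in electronic energy between the minima at the two ends of the path at ωB97M-V/def2-TZVP//B3LYP-D3(BJ)/def2-SVP in the gas phase that comes to 45.6 kcal/mol.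

B: And the barrier?

A: On the geometries optimised at B3LYP-D3(BJ)/def2-SVP, the saddle point's and those of the minima on both sides, the barrier in electronic energy above the minimum at the reactant end of the path in the gas phase comes to 82.0 kcal/mol at B3LYP-D3(BJ)/def2-SVP, 89.3 kcal/mol at M06-2X/def2-TZVP and 89.9 kcal/mol at ωB97M-V/def2-TZVP. The blind forecast of 65.0 kcal/mol for the barrier in electronic energy above the minimum at the reactant end of the path at ωB97M-V/def2-TZVP//B3LYP-D3(BJ)/def2-SVP in the gas phase came out 24.9 kcal/mol too low.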